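In `C[C:5]1=N[CH:8]=[N:3][C:7]1=O>>C[C:5]1=N[CH:8]1[N:3]=[C:7]=O`, the bond C5-C8 has to be made and the bond C7-C5 has to be broken. Steps of two public data sets, computed anew, with the same pattern of forming, breaking and order-changing bonds between the same elements make up its class.

The reactant is a single five-membered ring that holds two nitrogens and three carbons. C5 carries the methyl group and a double bond to the unlabelled ring nitrogen. That nitrogen is joined by a single bond to C8, which carries one hydrogen and a double bond to N3. N3 is joined by a single bond to C7, and C7 carries a doubly bonded oxygen and a single bond to C5, which completes the ring. No atom in the structure bears a formal charge.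

C5 and C8 are not bonded to each other in the reactant: the unlabelled nitrogen stands between them and is not among the reacting atoms. The methyl group on C5, the hydrogen on C8 and the oxygen on C7 stay on their atoms as drawn. One molecule enters the step and one molecule leaves it, with the same atoms.

C5-C8 forms and C7-C5 breaks, so C5 exchanges its bond to C7 for a bond to C8, and the five-membered ring opens. C7-N3 rises to a double bond. C8-N3 drops to a single bond. At the saddle point the reacting atoms C5, C8, N3 and C7 form a ring of four atoms.

New in the product `C[C:5]1=N[CH:8]1[N:3]=[C:7]=O` is a three-membered ring of C5, C8 and the unlabelled nitrogen. C8 now bears an isocyanate group through N3, and C7 has double bonds to N3 and to oxygen.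

Barriers from the minimum at the reactant end of the path, in electronic energy, in the gas phase, on geometries optimised at B3LYP-D3(BJ)/def2-SVP. The barrier of this step: 68.1 kcal/mol at M06-2X/def2-TZVP; 69.1 kcal/mol at ωB97M-V/def2-TZVP; the move, +1.0 kcal/mol. Eight of ten of the 135 steps of its class computed alike show a move between -1.7 kcal/mol and +2.5 kcal/mol, with a median of +0.7 kcal/mol: this step lies inside that span. Add the class's median to a barrier at M06-2X/def2-TZVP: in eight of ten or more of these steps the sum lay within 2.4 kcal/mol of the barrier at ωB97M-V/def2-TZVP; on a next step of the class allow for as much. For this step the sum is 68.8 kcal/mol and the barrier at ωB97M-V/def2-TZVP 69.1 kcal/mol: 0.3 kcal/mol apart, within the allowance; taken as it is, the barrier at M06-2X/def2-TZVP misses that at ωB97M-V/def2-TZVP by 1.0 kcal/mol; this step is one of the 135 steps counted.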